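`CO[C:4]([CH:2]=[CH2:5])=[CH2:6].c1cc(C[CH:1]=[O:9])ccn1`

Structures first. C4 carries a methoxy group, and it has a double bond to C6 and a single bond to C2. C2 is double-bonded to C5, so C6 and C5 are the two open ends of the diene. On the other partner, C1 is an aldehyde carbon double-bonded to O9. C1 also carries a methylene group joined to a pyridine ring. I write the reaction down: `CO[C:4]([CH:2]=[CH2:5])=[CH2:6].c1cc(C[CH:1]=[O:9])ccn1>>CO[C:4]1=[CH:2][CH2:5][O:9][C@@H:1](Cc2ccncc2)[CH2:6]1`.

As drawn, from left to right, this step is a hetero-Diels-Alder reaction of a diene with a heterodienophile.

Now I read the product. C6-C1 forms and C5-O9 forms, and a six-membered ring closes. C4-C2 rises to a double bond. C6-C4 and C2-C5 each drop to a single bond, and so does C1-O9.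

How high is the climb? The forecaster reasoned that an unactivated aliphatic aldehyde would be a modest partner for this diene. It expected a barrier somewhat above those of ordinary activated cases. And the energy of the whole step? The forecaster expected the trade of pi bonds for new sigma bonds to run downhill. It thought the strong carbonyl pi bond would make the step less downhill than an all-carbon case.

Time to fix my terms. Unless something else is named, an energy here is an electronic energy at ωB97M-V/def2-TZVP on geometries from B3LYP-D3(BJ)/def2-SVP in the gas phase and a barrier is counted from the separated molecules. This step's numbers are for its exo transition state.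

I start with the bare energy of the saddle point. The calculation places it at a barrier of 21.6 kcal/mol above the separated molecules, in electronic energy at ωB97M-V/def2-TZVP//B3LYP-D3(BJ)/def2-SVP in the gas phase. The blind forecast of 22.0 kcal/mol for the barrier in electronic energy above the separated molecules at ωB97M-V/def2-TZVP//B3LYP-D3(BJ)/def2-SVP in the gas phase was 0.4 kcal/mol too high, which counts as a hit.

I commit to that as my base and go one kind of energy at a time. The first move gives a barrier of 23.8 kcal/mol above the separated molecules, in electronic energy with zero-point energy at ωB97M-V/def2-TZVP//B3LYP-D3(BJ)/def2-SVP in the gas phase. Next I write down a barrier of 23.0 kcal/mol above the separated molecules, in enthalpy at ωB97M-V/def2-TZVP//B3LYP-D3(BJ)/def2-SVP in the gas phase. Then I reach a barrier of 37.2 kcal/mol above the separated molecules, in free energy (harmonic, 1 atm) at ωB97M-V/def2-TZVP//B3LYP-D3(BJ)/def2-SVP in the gas phase.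

Soft vibrations need a decision. In Grimme's treatment, each vibration's entropy lies between that of a harmonic oscillator and that of a free rotor, the softer vibration lying closer to the rotor, while zero-point energy and enthalpy stay harmonic. That treatment brings a barrier of 38.1 kcal/mol above the separated molecules, in free energy (low modes after Grimme, 1 atm) at ωB97M-V/def2-TZVP//B3LYP-D3(BJ)/def2-SVP in the gas phase.

The standard state is next. The switch gives a barrier of 35.3 kcal/mol above the separated molecules, in free energy (harmonic, 1 M) at ωB97M-V/def2-TZVP//B3LYP-D3(BJ)/def2-SVP in the gas phase. With the soft vibrations treated as above, I note a barrier of 36.2 kcal/mol above the separated molecules, in free energy (low modes after Grimme, 1 M) at ωB97M-V/def2-TZVP//B3LYP-D3(BJ)/def2-SVP in the gas phase.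

Now the zero of the count. So far I have stood on the separated molecules. The complex of the two partners is a starting point of its own. From there I read a barrier of 24.5 kcal/mol above the complex of the two partners, in electronic energy at ωB97M-V/def2-TZVP//B3LYP-D3(BJ)/def2-SVP in the gas phase. The same start also carries a barrier of 29.3 kcal/mol above the complex of the two partners, in free energy (harmonic, 1 M) at ωB97M-V/def2-TZVP//B3LYP-D3(BJ)/def2-SVP in the gas phase. Beside it stands a barrier of 28.2 kcal/mol above the complex of the two partners, in free energy (low modes after Grimme, 1 M) at ωB97M-V/def2-TZVP//B3LYP-D3(BJ)/def2-SVP in the gas phase.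

Where does the step lead? The step has a reaction energy of -29.9 kcal/mol between the separate, relaxed molecules of the two sides, in electronic energy at ωB97M-V/def2-TZVP//B3LYP-D3(BJ)/def2-SVP in the gas phase. The blind forecast of -22.0 kcal/mol for the reaction energy in electronic energy between the separate, relaxed molecules of the two sides at ωB97M-V/def2-TZVP//B3LYP-D3(BJ)/def2-SVP in the gas phase was 7.9 kcal/mol too high. The path has a reaction energy of -22.1 kcal/mol between the minima at the two ends of the path, in electronic energy at ωB97M-V/def2-TZVP//B3LYP-D3(BJ)/def2-SVP in the gas phase. The geometry method has a reaction energy of -20.6 kcal/mol between the minima at the two ends of the path, in electronic energy at B3LYP-D3(BJ)/def2-SVP in the gas phase.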